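The forecaster thought first of two hydrogens leaving from carbons that are not bonded to each other. The starting diol is `OC[C@H]1C[C@H]1O`, with labels `O[C@@H]1[CH2:4][C@@H:6]1[CH2:8][OH:5]`. C4 is a ring carbon of the three-membered ring and carries H4. C8 is the carbon outside the ring; it carries H8 and the hydroxyl oxygen O5, and it is joined to the ring through C6. In the step C4-H4 breaks, C8-H8 breaks and H8-H4 forms, which leaves dihydrogen and `[OH:5][CH+:8][C@H:6]1[CH-:4][C@H]1O`, drawn with a negative charge on C4 and a positive charge on C8.

From those drawn charges the forecaster reasoned that H4 would leave as a proton and that H8 would leave as a hydride. It reasoned that the lone pair on O5 could share the positive charge on C8. The forecaster judged that the negative carbon would be poorly stabilised, and it expected the charged product to lie very high above the neutral diol. The forecaster concluded that the step should be strongly uphill, so the transition state should be late. The barrier was expected to be the cost of building the charged product plus an extra for the geometry in which the two hydrogens meet. The forecaster pictured a hydrogen molecule that would be almost complete at the saddle point, only slightly stretched. It expected C8-H8 to be already long at that point.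

Now to the computed geometry. The reacting atoms form a ring of five atoms at the saddle point, and the calculation gives 0.87 Å for H8-H4 and 2.04 Å for C8-H8 and 1.75 Å for C4-H4 at the transition state. For reference, the calculation has C8-H8 at 1.11 Å at the reactant end of the path and C4-H4 at 1.09 Å. The finished hydrogen molecule has H8-H4 at 0.77 Å at the product end of the path. Of the two carbon-hydrogen contacts, C4-H4 at the transition state, 1.75 Å, is shorter than C8-H8, 2.04 Å.

A word on terms: by bond order is meant the Wiberg bond order in the IAO basis, by charge the IAO charge, at B3LYP-D3(BJ)/def2-SVP. The calculation finds that on average the three forming and breaking bonds stand at 77% of their change in bond order at the transition state. On the carbinol side it gives an O5-C8 bond order of 1.32 and a C8-C6 bond order of 1.14. The charges speak to the proton and hydride picture. The calculation puts a charge of 0.10 e on H8 at the reactant end of the path and a charge of -0.13 e on H8 at the transition state. For the other hydrogen it puts a charge of 0.14 e on H4 at the reactant end of the path and a charge of 0.06 e on H4 at the transition state. As for the course of the path, along the path the bonds change in one stage.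

What does all this cost? On conventions, barriers are counted from the minimum at the reactant end of the path; unless something else is named they are given in electronic energy, in the gas phase, at ωB97M-V/def2-TZVP//B3LYP-D3(BJ)/def2-SVP. The calculation gives a barrier of 101.4 kcal/mol in electronic energy above the minimum at the reactant end of the path at ωB97M-V/def2-TZVP//B3LYP-D3(BJ)/def2-SVP in the gas phase. The step itself comes with a reaction energy of 85.6 kcal/mol in electronic energy between the minima at the two ends of the path at ωB97M-V/def2-TZVP//B3LYP-D3(BJ)/def2-SVP in the gas phase.

That leaves the four guesses, taken one at a time. On the climb, the blind forecast of 92.0 kcal/mol for the barrier in electronic energy above the minimum at the reactant end of the path at ωB97M-V/def2-TZVP//B3LYP-D3(BJ)/def2-SVP in the gas phase came out 9.4 kcal/mol too low. On the position of the saddle point, the blind forecast that the transition state would be late holds: the transition state is late. On the new bond between the hydrogens, the blind forecast of 0.92 Å for H8-H4 at the transition state came out 0.05 Å too long, which counts as a hit. On the bond from the carbinol carbon to its hydrogen, the forecast of 1.55 Å for C8-H8 came out 0.49 Å too short.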